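`CC1(C)Cc2nc3c(cc2[C:1](=[O:3])C1)CCCc1ccccc1-3.[RuH:4]<-1<-2<-3<-4<-5<-6(<-[cH]7[cH]6[cH]2[cH]3[cH]4[cH]75)[O]CC[NH:6]1C`

The organic partner is a ketone with its carbonyl at C1-O3, and in the drawing it stands apart as its own molecule, with the ruthenium complex written beside it. Here is the step: `CC1(C)Cc2nc3c(cc2[C:1](=[O:3])C1)CCCc1ccccc1-3.[RuH:4]<-1<-2<-3<-4<-5<-6(<-[cH]7[cH]6[cH]2[cH]3[cH]4[cH]75)[O]CC[NH:6]1C>>CC1(C)Cc2nc3c(cc2[C@@H:1]([OH:3])C1)CCCc1ccccc1-3.[Ru:4]<-1<-2<-3<-4<-56([O]CC[N:6]6C)<-[cH]6[cH]5[cH]1[cH]4[cH]2[cH]36`. C1 sits in a six-membered ring that also holds a gem-dimethyl carbon, and that ring is fused to a pyridine ring, with C1 attached directly to the pyridine. The pyridine is fused in turn to a seven-membered ring, which carries a benzo ring. Both geometries and energies were produced by OrbMol v2, a neural network potential.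

Now the metal. The ligands of Ru4 at the start include benzene and an amino alkoxide. Ru4 also holds the hydride H4. The alkoxide oxygen and N6 are joined by an ethylene bridge, which completes a five-membered chelate ring on Ru4, and N6 carries a methyl group and the proton H6. As drawn, the step is a transfer of two hydrogens, one from ruthenium and one from nitrogen, to a carbonyl group. By the drawing, C1-H4 and O3-H6 form, and Ru4-H4 and N6-H6 break. After the step, C1 is a stereocentre carrying a hydroxyl group, and N6 stays on Ru4 with only its methyl group and the bridge beside it.

The drawing leaves a few things open. Do the two molecules stay together as one unit? How does the ketone lie against the metal fragment? How far has each hydrogen travelled at the saddle point, and do the two travel in one go? What does the whole step cost?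

Taking these in turn: The two drawn molecules form one complex at the start and at the end. In the arrangement computed, the aromatic ring on C1 faces the ring ligand of Ru4. No bond lengths are given for the start and the end, as too few were checked. All the geometry here comes from the saddle point, then. At the saddle point the hydride lies nearer to carbon than to the metal but still bridges both, and the proton is on the move. On the hydride side, C1-H4 is 1.22 Å at the saddle point, and at the saddle point Ru4-H4 stands at 1.98 Å. On the proton side, O3-H6 comes to 1.39 Å at the transition state, and N6-H6 is 1.13 Å in the transition structure. For the atoms that stay bonded throughout, at the transition state O3-C1 comes to 1.32 Å, and at the saddle point Ru4-N6 measures 2.11 Å. Now the line each hydrogen follows: the angle Ru4-H4-C1 is 145° at the saddle point, and at the transition state the angle N6-H6-O3 comes to 170°. The path runs through to the alcohol, and it is less sure that no ion pair, with the hydride alone moved, lies on the way behind a saddle point of its own.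

On to the energies. OrbMol v2 approximates ωB97M-V/def2-TZVPD, and a small network trained at this level on like steps corrected the electronic energies. Zero-point energy is left out of the electronic energies, while a hydrogen moves in this step. The scale is gas-phase electronic energy, from the starting form. The step climbs over a 17.6 kcal/mol barrier. The start is one located arrangement of the partners, in one conformer, which need not be the lowest. Counted from the start, the final form is 6.8 kcal/mol higher. From there the alcohol complex faces a return barrier of 10.8 kcal/mol.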